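`C=C/[CH:8]=[N+:9](/C)[O-:3].c1coc([C:6]#[N:5])n1>>C=C[C@@H:8]1[N:9](C)[O:3][C:6](c2ncco2)=[N:5]1`

`C=C/[CH:8]=[N+:9](/C)[O-:3].CCC[C:6]#[N:5]>>C=C[C@@H:8]1[N:9](C)[O:3][C:6](CCC)=[N:5]1`

Each of the two reactions drawn here, read from left to right, is a 1,3-dipolar cycloaddition of a nitrone to a cyano group.

The nitrone is the same in both reactions: C8 and N9 share a double bond, N9 carries a formal positive charge and a methyl group, O3 is bonded to N9 and carries a formal negative charge, and a vinyl group stands on C8. The partner in each case is a nitrile, whose cyano group consists of C6 and N5 joined by a triple bond. In the oxazol-2-yl member and in the propyl member alike, two bonds form: C8-N5 closes between the nitrone carbon and the cyano nitrogen, and O3-C6 closes between the nitrone oxygen and the cyano carbon. C8-N9 drops to a single bond, and N5-C6 drops to a double bond. No bond is drawn as breaking. The one group that differs stands on C6, itself an atom of the new bond O3-C6. In the oxazol-2-yl member it is a five-membered ring with oxygen and nitrogen on either side of the carbon attached to C6; in the propyl member it is an unbranched chain of three carbons. Each product is a neutral five-membered ring of O3, N9, C8, N5 and C6, with the methyl group on N9, the vinyl group on C8 and the varied group on C6.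

The level and the medium stay the same throughout: B3LYP-D3(BJ)/def2-SVP, in the gas phase; the two barriers have one kind of zero: the separated molecules; no lower barrier is named where the two lie within 1.0 kcal/mol; no structure is optimised anew for the other kind of energy: geometries and harmonic frequencies are those of B3LYP-D3(BJ)/def2-SVP; a free energy here means 298.15 K and an ideal gas at 1 atm for every molecule; two freely moving molecules have become one body at the saddle point, which trades translation and rotation for vibration, and the free energy counts this trade where the electronic energy does not.

In electronic energy the calculation gives 11.6 kcal/mol for the oxazol-2-yl member and 14.3 kcal/mol for the propyl member; the gap is 2.7 kcal/mol, and the lower barrier is the oxazol-2-yl member's.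

For the oxazol-2-yl member the barrier in free energy is 25.2 kcal/mol, for the propyl member it is 27.9 kcal/mol: the two lie 2.7 kcal/mol apart, and the oxazol-2-yl member has the lower barrier.

Going from electronic energy to free energy, the barrier of the oxazol-2-yl member moves by +13.6 kcal/mol, that of the propyl member by +13.6 kcal/mol: taken as the propyl member's barrier less the oxazol-2-yl member's, the gap is +2.7 kcal/mol before the change and after, no move to the tenth.

Over 36 counted pairs, made of 31 reactions of this class, the median size of a barrier's move is 14.0 kcal/mol, that of a gap's move 0.3 kcal/mol; 0.6 kcal/mol or less holds for eight of ten gaps; of the 26 pairs whose gap is called in electronic energy, the order is kept in free energy by 25, turned round by none and too close to call for 1; this pair is among those counted.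

If a further pair of this class is in question, what the gap is in electronic energy serves as the estimate in free energy, and 0.6 kcal/mol is what eight of ten keep within; a barrier by itself moves by 14.0 kcal/mol in the median, at least twice as far as a gap (0.3 kcal/mol); what is counted is how the change of the kind of energy carries through a pair, not the error of the harmonic treatment.

The gap of this pair moves by 0.0 kcal/mol, which lies within the 0.6 kcal/mol of eight in ten; the oxazol-2-yl member has the lower barrier in electronic energy and in free energy alike: the order holds.

How often such an estimate holds was counted on some computed cases of the class; for further cases it may hold less often.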